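Start with what is drawn. The diene is `CO[c:7]1[cH:9][cH:1][cH:8]o1`, a five-membered ring holding one oxygen, and its two outer carbons are C7 and C8. C7 carries a methoxy group, C8 carries only hydrogen. The partner is `CC(=O)/[CH:3]=[CH:6]/Cl`, an alkene whose C3 bears an acetyl group and whose C6 bears chlorine. In the product `CO[C@:7]12[CH:9]=[CH:1][C@H:8](O1)[C@@H:3](C(C)=O)[C@@H:6]2Cl` the new bonds C7-C6 and C8-C3 have formed, C9-C1 rises to a double bond, and C6-C3 drops to a single bond. Chlorine therefore ends up next to the carbon that holds the methoxy group. At the transition state the reacting atoms form a ring of six, and the path studied is endo with the enone s-cis.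

How high should the climb be? The forecaster reasoned that this ring gives up its special stabilisation on the way to the saddle point. It thought that the methoxy group makes the diene richer in electrons and that the ketone activates the alkene. The barrier was therefore expected to lie in the middle of the usual range for such pairs. For the reaction energy, the forecaster argued that two new sigma bonds only partly pay for that lost stabilisation and for the bridged product. It expected the neighbouring chlorine and methoxy groups to trim the gain further.

Before any energy, the convention: the level is ωB97M-V/def2-TZVP//B3LYP-D3(BJ)/def2-SVP in the gas phase and the energies are given in electronic energy, unless something else is named; a barrier is counted from the separated molecules. For this saddle point the calculation finds a barrier of 20.0 kcal/mol in electronic energy above the separated molecules at ωB97M-V/def2-TZVP//B3LYP-D3(BJ)/def2-SVP in the gas phase. On that number, the blind forecast of 17.0 kcal/mol for the barrier in electronic energy above the separated molecules at ωB97M-V/def2-TZVP//B3LYP-D3(BJ)/def2-SVP in the gas phase was 3.0 kcal/mol too low. Across the whole step the result is a reaction energy of -15.8 kcal/mol in electronic energy between the separate, relaxed molecules of the two sides at ωB97M-V/def2-TZVP//B3LYP-D3(BJ)/def2-SVP in the gas phase. The blind forecast of -9.0 kcal/mol for the reaction energy in electronic energy between the separate, relaxed molecules of the two sides at ωB97M-V/def2-TZVP//B3LYP-D3(BJ)/def2-SVP in the gas phase was 6.8 kcal/mol too high.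

The same saddle point can also be counted from another starting point. The two partners form a complex ahead of the bond making, and from there one gets a barrier of 24.8 kcal/mol in electronic energy above the complex of the two partners at ωB97M-V/def2-TZVP//B3LYP-D3(BJ)/def2-SVP in the gas phase.

Next comes the choice of method on fixed geometries: with the saddle point and the minima on both sides kept as optimised at B3LYP-D3(BJ)/def2-SVP, the barrier in electronic energy above the separated molecules in the gas phase comes to 16.0 kcal/mol at B3LYP-D3(BJ)/def2-SVP, 20.6 kcal/mol at B3LYP-D3(BJ)/def2-TZVP, 20.7 kcal/mol at M06-2X/def2-TZVP, 19.1 kcal/mol at ωB97X-D/def2-SVP and 20.0 kcal/mol at ωB97M-V/def2-TZVP. Set against the geometry's own level, in electronic energy in the gas phase, the change from B3LYP-D3(BJ)/def2-SVP to B3LYP-D3(BJ)/def2-TZVP//B3LYP-D3(BJ)/def2-SVP raises the barrier, counted from the separated molecules, by 4.6 kcal/mol. With another functional, in electronic energy in the gas phase, the change from B3LYP-D3(BJ)/def2-SVP to M06-2X/def2-TZVP//B3LYP-D3(BJ)/def2-SVP raises the barrier, counted from the separated molecules, by 4.7 kcal/mol.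

Solvent models come at the end. For the polar medium, going from the gas phase to the SMD (solvation model based on density) continuum model of acetonitrile at B3LYP-D3(BJ)/def2-SVP, in electronic energy, moves the barrier, counted from the separated molecules, by 0.9 kcal/mol, which counts as about the same. For the other medium, going from the gas phase to the SMD (solvation model based on density) continuum model of toluene at B3LYP-D3(BJ)/def2-SVP, in electronic energy, moves the barrier, counted from the separated molecules, by 0.8 kcal/mol, which counts as about the same.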